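Let us look at what sits on the reacting atoms in `C=C[N:8]=[N+:5]=[N-:7].CS(=O)(=O)[C:4](C)=[CH2:6]>>C=C[N:8]1[N:5]=[N:7][C@@:4](C)(S(C)(=O)=O)[CH2:6]1`. N8 carries a vinyl group and is joined to N5, with N7 at the terminal end of that nitrogen chain. On the other partner, C4 bears a methyl group and a methylsulfonyl group, and C6 is a bare methylene end. Two bonds must form, N8-C6 and N7-C4, so a ring of five atoms closes. N8-N5 drops to a single bond, and C6-C4 drops to a single bond.

The step drawn here, read from left to right, is a 1,3-dipolar cycloaddition of an azide to an alkene.

We start with what a forecaster made of these structures, with no calculation in hand. The forecaster reasoned that the sulfonyl group should pull electron density out of the double bond and trim the barrier. It reasoned that the vinyl group on N8 should help the azide donate electrons and lower the barrier a bit further. The quaternary centre forming at C4 should push the barrier back up, and so should the lost conjugation between the sulfonyl group and the alkene. The forecaster judged the reaction clearly exothermic, with two pi bonds traded for two sigma bonds and a ring formed.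

Now for energies, and we agree on one thing first: the setting, unless another is named: electronic energy, ωB97M-V/def2-TZVP//B3LYP-D3(BJ)/def2-SVP, the gas phase, with a barrier measured from the separated molecules. The calculation gives a barrier of 19.0 kcal/mol at ωB97M-V/def2-TZVP//B3LYP-D3(BJ)/def2-SVP in the gas phase, in electronic energy, above the separated molecules. The blind forecast of 22.0 kcal/mol for the barrier in electronic energy above the separated molecules at ωB97M-V/def2-TZVP//B3LYP-D3(BJ)/def2-SVP in the gas phase was 3.0 kcal/mol too high.

We can quote this same saddle point in other kinds of energy. Zero-point energy is the vibrational energy that every molecule keeps even in its lowest state. With zero-point energy included, we write a barrier of 19.9 kcal/mol at ωB97M-V/def2-TZVP//B3LYP-D3(BJ)/def2-SVP in the gas phase, in electronic energy with zero-point energy, above the separated molecules. Enthalpy brings us to a barrier of 19.5 kcal/mol at ωB97M-V/def2-TZVP//B3LYP-D3(BJ)/def2-SVP in the gas phase, in enthalpy, above the separated molecules. Free energy comes next, with a barrier of 32.2 kcal/mol at ωB97M-V/def2-TZVP//B3LYP-D3(BJ)/def2-SVP in the gas phase, in free energy (harmonic, 1 atm), above the separated molecules. Treating the low modes after Grimme, we arrive at a barrier of 33.1 kcal/mol at ωB97M-V/def2-TZVP//B3LYP-D3(BJ)/def2-SVP in the gas phase, in free energy (low modes after Grimme, 1 atm), above the separated molecules. The standard state is the remaining choice, and for the harmonic treatment we write a barrier of 30.3 kcal/mol at ωB97M-V/def2-TZVP//B3LYP-D3(BJ)/def2-SVP in the gas phase, in free energy (harmonic, 1 M), above the separated molecules. The same change of standard state with the low modes after Grimme leaves us at a barrier of 31.2 kcal/mol at ωB97M-V/def2-TZVP//B3LYP-D3(BJ)/def2-SVP in the gas phase, in free energy (low modes after Grimme, 1 M), above the separated molecules.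

That leaves the question of where the step leads. We write a reaction energy of -26.8 kcal/mol at ωB97M-V/def2-TZVP//B3LYP-D3(BJ)/def2-SVP in the gas phase, in electronic energy, between the minima at the two ends of the path. We also have a reaction energy of -23.8 kcal/mol at B3LYP-D3(BJ)/def2-SVP in the gas phase, in electronic energy, between the minima at the two ends of the path. The calculation finds a reaction energy of -34.7 kcal/mol at ωB97M-V/def2-TZVP//B3LYP-D3(BJ)/def2-SVP in the gas phase, in electronic energy, between the separate, relaxed molecules of the two sides. The blind forecast of -26.0 kcal/mol for the reaction energy in electronic energy between the separate, relaxed molecules of the two sides at ωB97M-V/def2-TZVP//B3LYP-D3(BJ)/def2-SVP in the gas phase was 8.7 kcal/mol too high.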